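Look at this step with me: `C(=O)(Nc1ccccc1N)c1ccc(CSC(=S)[N:5]2CCN(C[CH2:2]2)C)cc1.c1c2C([N:8](C(=O)c2ccc1)[O:4])=O>>CN1C[CH:2][N:5](C(SCc2ccc(cc2)C(=O)Nc2c(N)cccc2)=S)CC1.O=C1c2ccccc2C([N:8]1[OH:4])=O`. The forecaster's first thought was that the electrophilic oxygen-centred radical of the phthalimide oxyl should take H2 from C2. The forecaster had the drawings, the changing bonds, the method and the questions, but no number. As drawn, the step is a hydrogen atom transfer to the phthalimide N-oxyl radical.

So what should such a step cost? You can follow the argument bond by bond. The forecaster reasoned that the new oxygen-hydrogen bond should be fairly strong because the two carbonyl groups would withdraw electron density from the nitrogen. It reasoned that N5 should weaken the C2-H2 bond less than in a simple amine because its lone pair would be largely delocalised into the thiocarbonyl group. The forecaster concluded that the step should be close to thermoneutral, perhaps slightly uphill.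

What about polar effects? The forecaster judged the polar match to be moderate. It expected the oxyl oxygen to pull charge from the breaking bond, and it expected the dithiocarbamate to support that charge. The forecaster assumed that the free energy barrier should differ little from the electronic one because the partners would be associated already.

And the geometry of the transition state? The forecaster pictured a central one, with the hydrogen shared roughly evenly between C2 and O4. It expected H2-O4 to be slightly shorter than C2-H2 because that bond would be intrinsically shorter.

Now leave the forecast and turn to the calculation. The origin of the coordinates and energies is OrbMol v2, a neural network potential. The potential mimics ωB97M-V/def2-TZVPD. A small network taught on similar steps at the potential's target DFT level corrected the electronic energies. Gas-phase free energy (298 K and 1 atm, Grimme's treatment of low modes) is meant, measured from the complex of both partners.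

For the step as a whole, the calculation yields an 8.8 kcal/mol reaction energy, between the minima at either end, with the products still together as one complex. At this level, and measured between these complexes, the step is further uphill than the forecaster's guess of close to thermoneutral. How high is the climb itself? You are looking at a 20.9 kcal/mol barrier. The blind guess of 12.0 kcal/mol for the barrier lies 8.9 kcal/mol under the calculated value. Only one starting conformer and arrangement of the partners was followed.

What do the bonds around the moving hydrogen look like? Beside C2, the structures show C2-N5 at 1.47 Å at the path's reactant end, C2-N5 at 1.41 Å at the transition state and C2-N5 at 1.37 Å at the path's product end. On the oxyl side, you find N8-O4 of length 1.25 Å at the reactant end, N8-O4 at 1.33 Å at the transition state and N8-O4 at 1.37 Å at the product end.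

Now take the bond that breaks. The optimised structures have C2-H2 of length 1.09 Å at the reactant end of the path and C2-H2 at 1.30 Å in the transition state. The forecast of 1.28 Å for C2-H2 is 0.02 Å shorter than the calculated value.

And the bond that forms? Here you read H2-O4 at 0.98 Å at the end of the path and H2-O4 at 1.27 Å at the saddle point. The guess of 1.23 Å for H2-O4 is 0.04 Å shorter than the calculated value. The correction enters the electronic energy only, and the thermal terms are the potential's own.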